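Question: how does `Brc1ccc([C@H]2C=CCN=N2)cc1` lose dinitrogen, where on the path does the transition state lie, and how high is the barrier?

Start from the drawn structure, with labels `Brc1ccc([C@H:7]2[CH:9]=[CH:5][CH2:6][N:4]=[N:1]2)cc1`. The ring has six members. N1 and N4 are joined by a double bond. C9 and C5 are joined by a double bond as well. C7 and C6 are the two saturated ring carbons, and each is bound to one nitrogen. C7 carries the para-bromophenyl group and one hydrogen. C6 is a plain methylene group. The products are the diene `[CH2:6]=[CH:5]/[CH:9]=[CH:7]\c1ccc(Br)cc1` and dinitrogen `[N:4]#[N:1]`. To get there, C7-N1 breaks and C6-N4 breaks. C7-C9 rises to a double bond, and C5-C6 rises to a double bond. C9-C5 drops to a single bond. The bond between the two nitrogen atoms becomes a triple bond.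

What would one expect from the structures alone? The forecaster reasoned that the triple bond of dinitrogen is worth more than the two carbon-nitrogen single bonds given up, so that the step should release a great deal of energy. It reasoned that such a fragmentation should have an early transition state. The forecaster argued that the aryl group on C7 could spread out whatever character builds up there, whereas C6 was thought to have only the developing allyl system for support. C7-N1 was therefore expected to change before C6-N4. The forecaster pictured a cyclic, well stabilised transition state, so it expected a barrier of middling height. It expected a single transition state and no intermediate, so that the path would run in one stage.

Now follow the computed path from the ring to the fragments. For all energies that come next, the level is B3LYP-D3(BJ)/def2-SVP in the gas phase and the energies are given in electronic energy, unless something else is named; a barrier is counted from the minimum at the reactant end of the path. For the bonds, the bond orders are of Wiberg's kind, in the IAO basis and the charges are IAO charges.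

The things to look at on the way up are the two carbon-nitrogen bonds: at 25% of the stretch of the path in which the bonds change the electronic energy at B3LYP-D3(BJ)/def2-SVP in the gas phase is 8.3 kcal/mol above the minimum at the reactant end of the path, with C7-N1 at 1.92 Å (bond order 0.56), C6-N4 at 1.67 Å (0.73). The position of the summit is the next question, and the transition state lies at 29% of the stretch of the path in which the bonds change. On that position, the blind forecast that the transition state would be early holds: judged by how far the bond changes have come, the transition state is early.

The height of the summit is the next thing to ask about. The path has a barrier in electronic energy above the minimum at the reactant end of the path at B3LYP-D3(BJ)/def2-SVP in the gas phase that comes to 8.5 kcal/mol. A single-point energy on the same geometries gives a barrier in electronic energy above the minimum at the reactant end of the path at ωB97M-V/def2-TZVP//B3LYP-D3(BJ)/def2-SVP in the gas phase that comes to 13.0 kcal/mol. The blind forecast of 28.0 kcal/mol for the barrier in electronic energy above the minimum at the reactant end of the path at B3LYP-D3(BJ)/def2-SVP in the gas phase was 19.5 kcal/mol too high.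

Which carbon-nitrogen bond goes when? In the calculation, C7-N1 is half changed at 33% of the stretch of the path in which the bonds change, and C6-N4 is half changed at 42% of that stretch. As to the sequence, the blind forecast that C7-N1 would change before C6-N4 along the path has the numbers leaning in its favour: they put C7-N1 ahead, though not by enough on every measure for a firm call.

Is there a resting place between the summit and the products? Concerning the shape of the profile, the forecast that the path would run in one stage holds: the path has a single stage.

What remains is to see where dinitrogen stands relative to the two carbon ends close to the end of the stretch: at 97% of the stretch of the path in which the bonds change the electronic energy at B3LYP-D3(BJ)/def2-SVP in the gas phase is 21.8 kcal/mol below the minimum at the reactant end of the path, with C7-N1 at 2.52 Å (bond order 0.05), C6-N4 at 2.47 Å (0.06).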